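`C[SiH:1](C)[C@@H:7]1[CH:4]=[CH:9][CH:3]=[C:5]1c1ccco1`

Notes to self, starting from the drawing. The carbon ring has five members. The dimethylsilyl group sits on C7, the saturated ring carbon, which also carries one hydrogen. C7 has two ring neighbours, C4 and C5. C5 is a double-bond carbon of the diene and carries the furyl group, so the silyl group and the furyl group start on adjacent ring carbons.

The reaction as drawn: `C[SiH:1](C)[C@@H:7]1[CH:4]=[CH:9][CH:3]=[C:5]1c1ccco1>>C[SiH:1](C)[C@:5]1(c2ccco2)[CH:7]=[CH:4][CH:9]=[CH:3]1`.

As drawn, from left to right, this step is a [1,5]-sigmatropic shift of a silyl group around a cyclopentadiene ring.

Reading across the arrow, Si1-C5 forms and Si1-C7 breaks. C7-C4 rises to a double bond, and C3-C9 rises to a double bond. C5-C3 drops to a single bond, and C9-C4 drops to a single bond. In the product C5 is saturated and carries both the silyl group and the furyl group.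

What would one expect from these structures alone? The forecaster reasoned that silicon was large and polarizable and that its bond to carbon was long and weak. A barrier below that of a comparable hydrogen or alkyl shift should follow from this. The forecaster judged that the furyl group on C5 would not raise the barrier.

For the two ends, the forecaster pictured both isomers as cyclopentadienes with the silyl group on a saturated ring carbon. The forecaster reasoned that the furyl group was conjugated with the diene in the reactant and that it would be isolated from the diene in the product. Losing that conjugation should cost the product some stability. A carbon bearing both groups should add a further cost, and the forecaster expected an uphill step.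

Now the height of the climb, with the convention set down once: barriers are counted from the reactant at its lowest located minimum; unless something else is named they are given in electronic energy, in the gas phase, at ωB97M-V/def2-TZVP//B3LYP-D3(BJ)/def2-SVP. The calculation finds a barrier in electronic energy above the reactant at its lowest located minimum at ωB97M-V/def2-TZVP//B3LYP-D3(BJ)/def2-SVP in the gas phase that comes to 14.8 kcal/mol.

The blind forecast of 16.0 kcal/mol for the barrier in electronic energy above the reactant at its lowest located minimum at ωB97M-V/def2-TZVP//B3LYP-D3(BJ)/def2-SVP in the gas phase lies 1.2 kcal/mol over the calculated value and counts as a hit.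

The minimum at the reactant end of the path is a starting point of its own, and from there the step shows a barrier in electronic energy above the minimum at the reactant end of the path at ωB97M-V/def2-TZVP//B3LYP-D3(BJ)/def2-SVP in the gas phase that comes to 14.8 kcal/mol.

Next I keep the structures and swap the level. With the saddle point and the minima on both sides kept as optimised at B3LYP-D3(BJ)/def2-SVP, the barrier in electronic energy above the reactant at its lowest located minimum in the gas phase comes to 17.5 kcal/mol at B3LYP-D3(BJ)/def2-SVP, 14.9 kcal/mol at PBE0-D3(BJ)/def2-TZVP, 17.3 kcal/mol at ωB97X-D/6-311+G(d,p), 16.8 kcal/mol at ωB97X-D/def2-TZVP and 14.8 kcal/mol at ωB97M-V/def2-TZVP.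

Going through the shifts one at a time, set against B3LYP-D3(BJ)/def2-SVP, PBE0-D3(BJ)/def2-TZVP//B3LYP-D3(BJ)/def2-SVP lowers the barrier, counted from the reactant at its lowest located minimum, by 2.5 kcal/mol, both in electronic energy in the gas phase. Next in these notes, set against B3LYP-D3(BJ)/def2-SVP, ωB97X-D/def2-TZVP//B3LYP-D3(BJ)/def2-SVP moves the barrier, counted from the reactant at its lowest located minimum, by 0.7 kcal/mol, which counts as about the same, both in electronic energy in the gas phase. And for the last of the three, set against B3LYP-D3(BJ)/def2-SVP, ωB97X-D/6-311+G(d,p)//B3LYP-D3(BJ)/def2-SVP moves the barrier, counted from the reactant at its lowest located minimum, by 0.2 kcal/mol, which counts as about the same, both in electronic energy in the gas phase.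

That leaves where the step leads. The step ends with a 5.5 kcal/mol reaction energy in electronic energy between the minima at the two ends of the path at ωB97M-V/def2-TZVP//B3LYP-D3(BJ)/def2-SVP in the gas phase. The two sides also show a 5.5 kcal/mol reaction energy in electronic energy between the separate, relaxed molecules of the two sides at ωB97M-V/def2-TZVP//B3LYP-D3(BJ)/def2-SVP in the gas phase. The path also carries an 8.0 kcal/mol reaction energy in electronic energy between the minima at the two ends of the path at B3LYP-D3(BJ)/def2-SVP in the gas phase.

The blind forecast of 4.0 kcal/mol for the reaction energy in electronic energy between the separate, relaxed molecules of the two sides at ωB97M-V/def2-TZVP//B3LYP-D3(BJ)/def2-SVP in the gas phase lies 1.5 kcal/mol under the calculated value and counts as a hit.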